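Take the drawn structures: `C1CCC(C1)n1c2[n:3]cccc2nc1-c1cc2c(cc1)n(cc2)C.C(=C)[CH2:1][Br:6]>>c1(nc2c([n+:3]([CH2:1]C=C)ccc2)n1C1CCCC1)-c1cc2ccn(c2cc1)C.[Br-:6]`. On the left, C1 is a methylene group carrying Br6 on one side and a vinyl group on the other. N3 is a ring nitrogen of the six-membered ring of the fused heteroarene. Its neighbours are a ring carbon bearing hydrogen and a ring-fusion carbon, and that fusion carbon bears the nitrogen with the cyclopentyl group. On the right, N3 carries the allyl group and a formal positive charge, and bromide stands apart. The new bond is N3-C1, and C1-Br6 breaks.

In kind, the step is a halide displacement at carbon by the ring nitrogen of a pyridine-type ring.

How high is the saddle point of this step? And how far does the answer depend on the kind of energy quoted and on the zero of the count?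

For the energies below, barriers start from the separate molecules, as gas-phase electronic energy, if nothing else is said. OrbMol v2 (a neural network potential) yielded both energies and geometries. The saddle point of this step stands at a 28.8 kcal/mol barrier in electronic energy above the separate molecules. The barrier rests on one initial conformer.

What becomes of that number with another kind of energy? The treatment of low modes after Grimme gives each vibration an entropy between that of a harmonic oscillator and that of a free rotor, the softer the vibration the closer to the rotor, while zero-point energy and enthalpy stay harmonic. On the scale of free energy (low modes after Grimme, 298 K, 1 atm), the barrier from the separated molecules stands 14.6 kcal/mol higher than in electronic energy. The same saddle point then comes out at a 43.4 kcal/mol barrier in free energy above the separated molecules.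

From where is the barrier counted? Two molecules enter this step, and they can be counted apart or as the pair they form. From the partners' complex the electronic barrier is 6.6 kcal/mol higher than from the isolated molecules. The figure for the bare electronic energy is then a 35.4 kcal/mol barrier in electronic energy above the complex of both partners. Its free-energy counterpart is a 36.7 kcal/mol barrier in free energy above the partners' complex. The potential imitates ωB97M-V in def2-TZVPD.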